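On seeing `[H]/N=C(/N)[N+:6](N)([O-:1])[CH2:3]C` and `[H]/N=C(/N)[N:6](N)[O:1][CH2:3]C`, the forecaster thought of an alkyl group hopping from a positively charged nitrogen to the negatively charged oxygen next to it. As drawn, the ethyl carbon C3 is attached to N6, and N6 also carries O1, an amino group and the amidine carbon. In the product the same carbon is attached to O1. The C3-N6 bond breaks and the C3-O1 bond forms, while nitrogen and oxygen stay joined on both sides of the arrow.

The forecaster pictured C3 bridging N6 and O1 at the top of the path. It reasoned that a saturated carbon in such a bridge would be only partly bonded to either neighbour. A shift of this kind was expected to be costly for a plain alkyl group. The forecaster argued that the amino group and the amidine carbon on N6 should feed electron density into the nitrogen-oxygen fragment as the ethyl group loosens, and that this should ease the passage somewhat, but it was mistaken about the amidine carbon, which is an electron acceptor rather than a donor. The forecaster thought that a primary ethyl group would bring no help of its own. It reasoned that the loss of the charge separation should also count toward an easier barrier. For the geometry, the forecaster expected the migrating carbon to lie at nearly even distances from both heteroatoms, with the bond to oxygen expected to be the slightly shorter one. The forecaster judged that a bridged structure should lie midway between the two bonding situations.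

Now to the optimised structures, geometry to begin with. The bond to nitrogen starts out with C3-N6 measuring 1.52 Å at the reactant end of the path, and the saddle point shows C3-N6 measuring 1.86 Å at the transition state. The forecast of 2.05 Å for C3-N6 came out 0.19 Å too long. On the oxygen side the same structure has C3-O1 measuring 1.97 Å, and the path finishes with C3-O1 measuring 1.43 Å at the product end of the path. For this distance, the blind forecast of 2.00 Å for C3-O1 at the transition state came out 0.03 Å too long, which counts as a hit.

How far have the two bonds come at that point? A word on definitions is needed here: the charges are IAO charges and the bond orders are of Wiberg's kind, in the IAO basis, at B3LYP-D3(BJ)/def2-SVP. The saddle point carries a C3-N6 bond order of 0.45 at the transition state and a C3-O1 bond order of 0.34. On average the two forming and breaking bonds stand at 41% of their change in bond order. As to where the saddle point lies on the path, the blind forecast that the transition state would be central holds: this is a central transition state.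

That leaves the height of the climb. For the energies, the level is ωB97M-V/def2-TZVP//B3LYP-D3(BJ)/def2-SVP in the gas phase and the energies are given in electronic energy, unless something else is named; a barrier is counted from the minimum at the reactant end of the path. The shift of the ethyl group costs a 59.4 kcal/mol barrier in electronic energy above the minimum at the reactant end of the path at ωB97M-V/def2-TZVP//B3LYP-D3(BJ)/def2-SVP in the gas phase. The blind forecast of 38.0 kcal/mol for the barrier in electronic energy above the minimum at the reactant end of the path at ωB97M-V/def2-TZVP//B3LYP-D3(BJ)/def2-SVP in the gas phase came out 21.4 kcal/mol too low.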